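`C/[C:3]([CH:2]=[CH2:8])=[CH:4]\COC/[CH:5]=[CH:6]/C(F)(F)F`

Let's start with what you can see on the reacting atoms. C3 carries a methyl group and C6 carries the trifluoromethyl group. C4 and C5 each carry a methylene group of the chain that runs through the ether oxygen, and C8 is a bare methylene end. Here is the step as drawn: `C/[C:3]([CH:2]=[CH2:8])=[CH:4]\COC/[CH:5]=[CH:6]/C(F)(F)F>>C[C:3]1=[CH:2][CH2:8][C@@H:6](C(F)(F)F)[C@@H:5]2COC[C@H:4]12`.

As drawn, from left to right, this step is an intramolecular Diels-Alder reaction.

Which bonds must change? C8-C6 and C4-C5 form. C2-C3 rises to a double bond, while C8-C2, C3-C4 and C6-C5 each drop to a single bond.

How high should the barrier be? The forecaster reasoned that the trifluoromethyl group would lower it by making the alkene electron-poor. It reasoned that the methyl group would enrich the diene slightly. It thought that the short ether tether would cost some energy in closing the ring. The forecaster expected the groups at the forming bonds to add a further cost. And the energy of the whole step? The forecaster reasoned that trading two pi bonds for two sigma bonds would make the step exothermic. It expected the new fused rings and the lost diene conjugation to temper that.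

Now turn to the calculation. Barriers are counted from the reactant at its lowest located minimum; unless something else is named they are given in electronic energy, in the gas phase, at ωB97M-V/def2-TZVP//B3LYP-D3(BJ)/def2-SVP. The calculation finds a barrier in electronic energy above the reactant at its lowest located minimum at ωB97M-V/def2-TZVP//B3LYP-D3(BJ)/def2-SVP in the gas phase that comes to 25.1 kcal/mol. The blind forecast of 23.0 kcal/mol for the barrier in electronic energy above the reactant at its lowest located minimum at ωB97M-V/def2-TZVP//B3LYP-D3(BJ)/def2-SVP in the gas phase lies 2.1 kcal/mol under the calculated value.

Does the starting point matter? Count from the structure where the path itself begins and you get a barrier in electronic energy above the minimum at the reactant end of the path at ωB97M-V/def2-TZVP//B3LYP-D3(BJ)/def2-SVP in the gas phase that comes to 20.5 kcal/mol.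

What happens if you keep the geometries and change the method? Keeping the structures of the saddle point and of the minima on both sides as B3LYP-D3(BJ)/def2-SVP gave them, the barrier in electronic energy above the reactant at its lowest located minimum in the gas phase is 20.2 kcal/mol at B3LYP-D3(BJ)/def2-SVP, 20.3 kcal/mol at B3LYP-D3(BJ)/6-31G(d), 23.4 kcal/mol at B3LYP-D3(BJ)/def2-TZVP, 27.1 kcal/mol at ωB97X-D/def2-TZVP and 25.1 kcal/mol at ωB97M-V/def2-TZVP. Now set each method beside the one that made the geometries. First, going from B3LYP-D3(BJ)/def2-SVP to B3LYP-D3(BJ)/6-31G(d)//B3LYP-D3(BJ)/def2-SVP, in electronic energy in the gas phase, moves the barrier, counted from the reactant at its lowest located minimum, by 0.1 kcal/mol, which counts as about the same. Next, going from B3LYP-D3(BJ)/def2-SVP to B3LYP-D3(BJ)/def2-TZVP//B3LYP-D3(BJ)/def2-SVP, in electronic energy in the gas phase, raises the barrier, counted from the reactant at its lowest located minimum, by 3.2 kcal/mol. Finally, going from B3LYP-D3(BJ)/def2-SVP to ωB97X-D/def2-TZVP//B3LYP-D3(BJ)/def2-SVP, in electronic energy in the gas phase, raises the barrier, counted from the reactant at its lowest located minimum, by 6.9 kcal/mol.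

And what about the medium? Try acetonitrile: going from the gas phase to a conductor-like polarizable continuum model of acetonitrile at B3LYP-D3(BJ)/def2-SVP, in electronic energy, moves the barrier, counted from the reactant at its lowest located minimum, by 0.1 kcal/mol, which counts as about the same, and going from the gas phase to the SMD (solvation model based on density) continuum model of acetonitrile at B3LYP-D3(BJ)/def2-SVP, in electronic energy, moves the barrier, counted from the reactant at its lowest located minimum, by 0.1 kcal/mol, which counts as about the same. Now try toluene: going from the gas phase to a conductor-like polarizable continuum model of toluene at B3LYP-D3(BJ)/def2-SVP, in electronic energy, moves the barrier, counted from the reactant at its lowest located minimum, by 0.1 kcal/mol, which counts as about the same, and going from the gas phase to the SMD (solvation model based on density) continuum model of toluene at B3LYP-D3(BJ)/def2-SVP, in electronic energy, moves the barrier, counted from the reactant at its lowest located minimum, by 0.2 kcal/mol, which counts as about the same.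

So where does the step lead you? The path ends with a reaction energy in electronic energy between the minima at the two ends of the path at ωB97M-V/def2-TZVP//B3LYP-D3(BJ)/def2-SVP in the gas phase that comes to -47.3 kcal/mol. The calculation also holds a reaction energy in electronic energy between the minima at the two ends of the path at B3LYP-D3(BJ)/def2-SVP in the gas phase that comes to -44.3 kcal/mol. The step also has a reaction energy in electronic energy between the separate, relaxed molecules of the two sides at ωB97M-V/def2-TZVP//B3LYP-D3(BJ)/def2-SVP in the gas phase that comes to -42.6 kcal/mol. The blind forecast of -32.0 kcal/mol for the reaction energy in electronic energy between the separate, relaxed molecules of the two sides at ωB97M-V/def2-TZVP//B3LYP-D3(BJ)/def2-SVP in the gas phase lies 10.6 kcal/mol over the calculated value.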